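The groups at the reacting atoms can be read off `O=[C:2](O/[CH:3]=[CH:1]/O)[NH2:4]>>O=[C:2]1O[C@H:3]1[C@H:1](O)[NH2:4]`: C2 is a carbonyl carbon carrying the amino nitrogen N4 and the oxygen that links it to C3, and C3 is joined by a double bond to C1, which bears a hydroxyl group. C3 and C1 each carry one hydrogen, and the two oxygens stand trans across the double bond as drawn. What changes in this step is this: a carbon-carbon bond forms, a carbon-nitrogen bond forms, a carbon-nitrogen bond breaks and a carbon-carbon double bond becomes a single bond; the class of this step holds steps that start from one molecule, taken from two public data sets and computed anew, that share one pattern of such changes with it. The sorting looks at the changing bonds and at which of them share an atom, at nothing beyond in the molecule; the members hold up to 10 non-hydrogen atoms.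

Which atoms exchange partners? The reactant is a carbamate whose amino nitrogen sits on C2, and C2-N4 breaks. N4 takes up a new bond to C1, N4-C1. C2 gains a new bond to C3, C2-C3, and C3-C1 drops to a single bond. At the saddle point the reacting atoms C1, C2, C3 and N4 form a ring of four atoms.

What is new in the product? It holds a three-membered lactone ring made of C2, C3 and the oxygen that linked them. C2 now bears C3, that ring oxygen and its carbonyl oxygen. C3 bears C2, the ring oxygen, C1 and a hydrogen, and C1 bears the hydroxyl group, the amino group on N4, C3 and a hydrogen. C1 and C3 are drawn as stereocentres.

Gas phase, electronic energies, barriers from the minimum at the reactant end of the path; the geometries come from B3LYP-D3(BJ)/def2-SVP. The barrier of this step: 76.6 kcal/mol at B3LYP-D3(BJ)/def2-SVP; 75.4 kcal/mol at ωB97M-V/def2-TZVP; the move, -1.2 kcal/mol. Among the 182 steps of its class computed alike the median move is -1.7 kcal/mol; between -3.8 kcal/mol and +2.4 kcal/mol lie eight of ten: this step lies inside that span. A median move of -1.7 kcal/mol is less than the scatter around it: the allowance counts for more than the median; what carries over to a next step computed alike is the barrier at B3LYP-D3(BJ)/def2-SVP plus the class's median, with an allowance of 4.1 kcal/mol, as an estimate of the barrier at ωB97M-V/def2-TZVP: eight of ten or more of the counted steps lay inside. If nothing is added, this step's barrier at B3LYP-D3(BJ)/def2-SVP is 1.2 kcal/mol off the one at ωB97M-V/def2-TZVP; adding the median gives 74.9 kcal/mol and leaves 0.5 kcal/mol: within the allowance. This step is one of the 182 steps counted.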